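`N#Cc1cccc([N:9]=[N+:2]=[N-:3])c1.CO/[CH:8]=[CH:7]/C#N`

Two bonds have to be made, N9-C8 and N3-C7, and none has to break. I write the reaction down: `N#Cc1cccc([N:9]=[N+:2]=[N-:3])c1.CO/[CH:8]=[CH:7]/C#N>>CO[C@H:8]1[N:9](c2cccc(C#N)c2)[N:2]=[N:3][C@@H:7]1C#N`. The step drawn here, read from left to right, is a 1,3-dipolar cycloaddition of an azide to an alkene.

Now I read the left side. The chain N9, N2, N3 is the azide, and N9 carries the benzene ring with its cyano group. N2 bears a formal plus charge, N3 a formal minus. The partner has a double bond between C8 and C7. C8 carries a methoxy group and one hydrogen. C7 carries a cyano group and one hydrogen.

Now the right side. N9 is bonded to C8, N3 is bonded to C7, and C8 is still bonded to C7, so a ring closes. I count its atoms: N9, N2, N3, C7, C8. Five. The formal charges are gone. C8-C7 drops to a single bond. N9-N2 drops to a single bond. N9 keeps its benzene ring, and neither cyano group takes part in any bond on my list. C7 and C8 are now stereocentres, each drawn with a fixed configuration. That is the whole change in the drawing.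

I need my conventions in place before any number. Unless the sentence names something else, read every energy as electronic energy at B3LYP-D3(BJ)/def2-SVP in the gas phase and every barrier as measured from the complex of the two partners. Likewise, by bond order is meant the Wiberg bond order in the IAO basis, by charge the IAO charge.

I follow the path from the reactant end. The path runs in one stage. I look at N9 and C8, then at N3 and C7. Once 3% of the stretch of the path in which the bonds change lies behind, the electronic energy at B3LYP-D3(BJ)/def2-SVP in the gas phase has come to 11.1 kcal/mol above the complex of the two partners; N9-C8 measures 2.43 Å (bond order 0.07), N3-C7 measures 2.64 Å (0.05).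

Where does the transition state lie? The transition state comes at 46% of the stretch of the path in which the bonds change. I commit to that place. How high is the barrier there? The calculation gives a barrier of 21.0 kcal/mol at B3LYP-D3(BJ)/def2-SVP in the gas phase, in electronic energy, above the complex of the two partners. Beside it stands a barrier of 25.2 kcal/mol at ωB97M-V/def2-TZVP//B3LYP-D3(BJ)/def2-SVP in the gas phase, in electronic energy, above the complex of the two partners.

Is this transition state early or late? Early or late is judged here by the bond orders: on average the two forming bonds have come 38% of their way at the transition state (early under 40%, late over 60%), which makes it early; the place on the way, in per cent of the stretch, is a second measure.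

I go back to the same two pairs of atoms, N9 with C8 and N3 with C7. Once 46% of the stretch of the path in which the bonds change lies behind, the electronic energy at B3LYP-D3(BJ)/def2-SVP in the gas phase has come to 21.0 kcal/mol above the complex of the two partners; N9-C8 measures 2.10 Å (bond order 0.33), N3-C7 measures 2.10 Å (0.40). The point at 46% of that stretch is not the path's end: its energy stands 33.8 kcal/mol above the minimum at the product end of the path. The step carries a -12.8 kcal/mol reaction energy at B3LYP-D3(BJ)/def2-SVP in the gas phase, in electronic energy, between the minima at the two ends of the path.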